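Take `[CH:9]#[N+:4][NH-:5].CC[C:3](C)=[CH2:7]>>CC[C@:3]1(C)[CH:9]=[N:4][NH:5][CH2:7]1`: which bonds have to be made and which broken, atom by atom? As drawn, from left to right, this step is a 1,3-dipolar cycloaddition of a nitrile imine to an alkene. The two new bonds are C9-C3 and N5-C7. And what is broken? No link between two atoms is lost entirely: C9-N4, a triple bond as drawn, is a double bond in the product, and C3-C7 drops to a single bond.

Now look at each molecule in turn. What does the nitrile imine bring? You have a chain of three atoms, C9, N4 and N5. C9 carries one hydrogen and is joined to N4 by that triple bond. N4 bears the formal positive charge and N5 the formal negative charge, and N5 carries one hydrogen. Hydrogen is the one substituent on either end of that chain.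

What about the alkene? Its double bond joins C3 to C7. C7 is a methylene end with two hydrogens. C3 carries a methyl group and an ethyl group and has no hydrogen. You can now pair the ends: C9 meets C3, and N5 meets the methylene end C7. At the saddle point the reacting atoms form a ring of five atoms.

What is new in the product? A ring through C3, C9, N4, N5 and C7, with no formal charge on either nitrogen. C3 now bears four carbon neighbours, the methyl group, the ethyl group, C9 and C7, and it is drawn as a stereocentre.

On geometries from B3LYP-D3(BJ)/def2-SVP throughout: electronic energies in the gas phase, with barriers from the separated molecules. The barrier of this step: 8.2 kcal/mol at B3LYP-D3(BJ)/def2-SVP; 10.4 kcal/mol at B3LYP-D3(BJ)/def2-TZVP; the move, +2.2 kcal/mol. Eight of ten of the 173 steps of its class computed alike show a move between +2.1 kcal/mol and +3.9 kcal/mol, with a median of +2.6 kcal/mol: this step lies inside that span. What to allow for on a next step of this class computed alike: 1.3 kcal/mol around the barrier at B3LYP-D3(BJ)/def2-SVP with the class's median added, as in eight of ten or more of these steps. For this step too the sum came within the allowance: 10.8 kcal/mol, 0.4 kcal/mol from its barrier at B3LYP-D3(BJ)/def2-TZVP.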